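I begin with the drawing: `CCC[S@@+]([O-])N(c1ccc(F)c(Cc2c[nH]c3nc(N)n(C)c(=O)c23)c1F)[C:6](=[O:9])[O:7][C:3](C)(C)[CH3:5]>>CCC[S@@+]([O-])N(c1ccc(F)c(Cc2c[nH]c3nc(N)n(C)c(=O)c23)c1F)[C:6]([OH:9])=[O:7].C[C:3](=[CH2:5])C`.

The forecaster pictured a concerted cyclic elimination at once. The drawing shows a loss of isobutene from a tert-butyl carbamate.

I fix the atoms now. C6 is the carbonyl carbon on the nitrogen. O9 is its double-bonded oxygen. O7 joins C6 to C3. C3 carries two methyl groups and C5, and H5 sits on C5. O9-H5 forms. O7-C3 breaks. C5-H5 breaks. C6-O9 turns into a single bond. C6-O7 turns into a double bond, and so does C3-C5. The nitrogen keeps its sulfur group and its fluorinated aryl ring.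

I commit to the forecaster's reasoning next, one step at a time. The forecaster pictured O9 reaching back for H5. The forecaster expected O7-C3 to stretch well ahead of the proton transfer. It pictured a tight ion pair at the transition state, with a cation-like tert-butyl fragment against a carboxylate-like unit. O7-C3 should therefore be very long there. The forecaster mistook the cationic fragment for a weak acid, though a tert-butyl cation is a strong one, and reasoned that the fragment would hand over its proton late. H5 should then lie between C5 and O9 at roughly equal distances from each.

Now the height of the barrier. The forecaster reasoned from simple tert-butyl esters in the gas phase. It argued that the fluorinated aryl ring and the sulfinyl group would pull the nitrogen lone pair away from the carbonyl. That should make the departing carbamate a better leaving group and should lower the barrier. O9 should be slightly less basic too, but the forecaster judged that the leaving group effect would outweigh this. It expected the entropy term to be small, so the free energy barrier should lie close to the enthalpy barrier.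

Now the calculation. I fix my terms: barriers start from the minimum on the reactant side, in gas-phase free energy (Grimme's treatment of low modes, 298 K, 1 atm). Behind both geometries and energies stands OrbMol v2 (a neural network potential). The potential imitates ωB97M-V with def2-TZVPD. Electronic energies were corrected by a small network taught on similar steps at the potential's target DFT level.

How high is the climb? This step has a barrier that comes to 35.5 kcal/mol. The blind guess of 34.0 kcal/mol for the barrier lay 1.5 kcal/mol too low. For the overall balance I note a 9.7 kcal/mol reaction energy, from start to end of the path, with the products still together as one complex. The path began from one initial conformer.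

On to the bonds that break. Here I find O7-C3 of length 1.47 Å in the path's first minimum and C5-H5 at 1.09 Å at the path's reactant end. The calculation then has O7-C3 at 2.23 Å in the transition state. The guess of 2.40 Å for O7-C3 ended up 0.17 Å too long.

I want the bond orders next. GFN2-xTB supplied the bond orders, of Wiberg's kind. Around C6 I find C6-O9 with a bond order of 1.36 in the transition structure and C6-O7 with a bond order of 1.48. The other fragment shows O7-C3 with a bond order of 0.17 and C3-C5 with a bond order of 1.37. The hydrogen shows C5-H5 with a bond order of 0.54 and O9-H5 with a bond order of 0.27.

One distance remains to settle. For H5 I note O9-H5 at 0.98 Å at the product end of the path. Its carbon partner shows a C5-H5 distance of 1.25 Å in the transition state. Its oxygen partner shows O9-H5 at 1.41 Å at the transition state. The forecast of 1.37 Å for O9-H5 proved 0.04 Å too short. The correction enters the electronic energy only, and the thermal terms are the potential's own.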